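`O[O:8][C@@H:2](O)[CH:1]=[O:4]`

Two bonds to make, C1-O8 and C2-O4, and one to break, C2-O8: that is the job in this reaction, `O[O:8][C@@H:2](O)[CH:1]=[O:4]>>O[O:8][C@H:1]1[O:4][C@@H:2]1O`. What changes in this step is this: two carbon-oxygen bonds form, a carbon-oxygen bond breaks and a carbon-oxygen double bond becomes a single bond; the class of this step holds steps that start from one molecule, taken from two public data sets and computed anew, that share one pattern of such changes with it. Membership goes by the changing bonds and by which of them share an atom, not by what else the molecule bears; the largest member has 10 non-hydrogen atoms.

What is the reactant? You have a chain of two carbons. C1 is an aldehyde carbon: it bears one hydrogen and a double bond to O4, and its one carbon neighbour is C2. And what sits on C2? Four different things: C1, a hydrogen, a hydroxyl group, and a hydroperoxy group attached through O8, with the hydrogen of that group on the oxygen beyond O8. C2 is the one stereocentre of the drawing. What has to happen to the hydroperoxy group? C2-O8 breaks and C1-O8 is the new bond, which carries the group across to C1. And what about O4, the carbonyl oxygen? C2-O4 forms, and C1-O4 drops to a single bond. The product, an epoxide, is new in its three-membered ring of C1, O4 and C2: the hydroperoxy group now stands on C1, the hydroxyl group on C2, and you can see that each ring carbon bears one hydrogen and is a stereocentre as drawn.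

On geometries from B3LYP-D3(BJ)/def2-SVP throughout: electronic energies in the gas phase, with barriers from the minimum at the reactant end of the path. Between M06-2X/def2-TZVP and ωB97M-V/def2-TZVP this step's barrier moves by -2.9 kcal/mol: from 59.4 kcal/mol to 56.5 kcal/mol. The class's own record, 72 steps computed alike: a median move of -3.0 kcal/mol, eight of ten from -3.9 kcal/mol to -2.4 kcal/mol: this step lies inside that span. For a next step of this class computed alike, add the class's median to its barrier at M06-2X/def2-TZVP and allow 0.9 kcal/mol either way for the barrier at ωB97M-V/def2-TZVP: the sum lay that near in eight of ten or more of the steps counted. With nothing added this step's barriers at M06-2X/def2-TZVP and at ωB97M-V/def2-TZVP lie 2.9 kcal/mol apart; once the median is added the distance is 0.1 kcal/mol (the sum: 56.4 kcal/mol): within the allowance. This step is one of the 72 steps counted.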